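In the azide `C=C[N:4]=[N+:7]=[N-:5]` a vinyl group sits on N4, and in the azide `C[N:4]=[N+:7]=[N-:5]` a methyl group stands on that same atom. N7 lies between N4 and the terminal nitrogen N5. The partner in both reactions is the alkyne `C[C:6]#[C:8]C(OC)OC`, which carries a methyl group on C6 and a carbon with two methoxy groups on C8. The vinyl member is drawn as `C=C[N:4]=[N+:7]=[N-:5].COC(OC)[C:8]#[C:6]C>>C=C[n:4]1[n:7][n:5][c:8](C(OC)OC)[c:6]1C`, and the methyl member as `C[N:4]=[N+:7]=[N-:5].COC(OC)[C:8]#[C:6]C>>COC(OC)[c:8]1[n:5][n:7][n:4](C)[c:6]1C`. N4-C6 and N5-C8 are the new bonds in each. Both products contain a ring of five atoms, a triazole. The one change therefore stands directly on an atom that gains a bond.

From the structures one would expect conjugation of the vinyl group with the azide pi system to matter, while a methyl group should act only as a weak donor. That conjugation should lower the unoccupied level of the dipole. The forecaster pictured the alkyne as essentially neutral, and it reasoned that both dipole orbitals would interact with both alkyne orbitals. A narrower gap on the dipole side would then help both interactions. The forecaster judged that delocalization of the azide would carry a penalty, since the dipole would have to bend and give some of it up on the way to the transition state. That loss was thought to be minor, because N4 would stay conjugated throughout and end as a ring nitrogen bearing the vinyl group. The forecaster concluded that the orbital gain would outweigh the penalty and that the vinyl member would have the lower barrier. It reasoned that the balance of the two terms would fix the gap between the members.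

The setting, unless another is named: electronic energy, ωB97M-V/def2-TZVP//B3LYP-D3(BJ)/def2-SVP, the gas phase, with a barrier measured from the separated molecules. Between the two members, the blind forecast that the vinyl member would have the lower barrier holds: the barrier in electronic energy above the separated molecules at ωB97M-V/def2-TZVP//B3LYP-D3(BJ)/def2-SVP in the gas phase for the vinyl member, 18.8 kcal/mol, is lower than that for the methyl member, 20.3 kcal/mol. Across the change of group, the barrier in electronic energy above the separated molecules at ωB97M-V/def2-TZVP//B3LYP-D3(BJ)/def2-SVP in the gas phase of the vinyl member lies 1.5 kcal/mol below that of the methyl member. The blind forecast of 1.3 kcal/mol for the gap by which the vinyl member would lie below the other, both barriers taken in electronic energy above the separated molecules at ωB97M-V/def2-TZVP//B3LYP-D3(BJ)/def2-SVP in the gas phase, came out 0.2 kcal/mol too small, which counts as a hit.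

Bond orders are Wiberg bond orders in the IAO basis and charges are IAO charges, at B3LYP-D3(BJ)/def2-SVP. The varied group stands on N4. The next bond to ask about is N4-C6, and then N5-C8. At the transition state of the vinyl member, N5-C8 and N4-C6 are about equally far along. At the transition state of the methyl member, N5-C8 and N4-C6 are about equally far along. Set side by side, the two members are about the same in the share of its change in bond order that N4-C6 has made, the share of its change in bond order that N5-C8 has made, the charge on C6 and the charge on C8, all at the transition state. Along the path, the transition state is early in both members. At the substituted nitrogen, the charge on N4 at the transition state of the methyl member, -0.22 e, is more negative than that at the transition state of the vinyl member, -0.19 e. At the terminal nitrogen of the azide, the charge on N5 at the transition state of the vinyl member, -0.13 e, is more positive than that at the transition state of the methyl member, -0.17 e. Turning to the end of the step, the reaction energy in electronic energy between the separate, relaxed molecules of the two sides at ωB97M-V/def2-TZVP//B3LYP-D3(BJ)/def2-SVP in the gas phase for the methyl member, -77.4 kcal/mol, is lower than that for the vinyl member, -75.3 kcal/mol. The final comparison returns to the barrier: the barrier in electronic energy above the separated molecules at B3LYP-D3(BJ)/def2-SVP in the gas phase for the vinyl member, 12.3 kcal/mol, is lower than that for the methyl member, 14.6 kcal/mol.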